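Notes on the bonds to make and break in `C[N+:2](N)(/C=[C-:9]/N)[CH3:8]>>C[N:2](N)/C=[C:9](/N)[CH3:8]`: C8-C9 forms, C8-N2 breaks. A carbon-carbon bond forms and a carbon-nitrogen bond breaks: this pattern the step shares with the other members of its class, steps that start from one molecule, all from a public data set, all recomputed alike. The sorting looks at the changing bonds and at which of them share an atom, at nothing beyond in the molecule; the members hold up to 10 non-hydrogen atoms.

The reactant is a small open-chain molecule with two formal charges. N2 carries the plus charge and four substituents: the methyl group C8, a second methyl group with no label, an amino group bonded through its nitrogen, and one carbon of a carbon-carbon double bond. That alkene carbon bears one hydrogen. The other alkene carbon is C9, which carries the minus charge and an amino group and has no hydrogen. C8 has three hydrogens, and its one bond to a non-hydrogen atom is C8-N2. One atom stands between N2 and C9, the alkene carbon with the hydrogen, so the methyl group C8 moves from one end of a three-atom chain to the other. The product is neutral, with both formal charges gone. N2 now bears three substituents, and C9 bears the methyl group C8 through the new bond, beside its amino group and the double bond.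

Counted from the minimum at the reactant end of the path: electronic energies, gas phase, geometries from B3LYP-D3(BJ)/def2-SVP throughout. +0.1 kcal/mol: by so much this step's barrier moves from B3LYP/def2-SVP, 39.1 kcal/mol, to B3LYP-D3(BJ)/def2-SVP, 39.2 kcal/mol. That move has a median of +0.3 kcal/mol in its class (155 steps computed alike) and runs from -0.3 kcal/mol to +0.8 kcal/mol in eight of ten: this step lies inside that span. In the median the class hardly moves, by +0.3 kcal/mol: what matters is the allowance; take the barrier at B3LYP/def2-SVP of a next step computed alike and add the median of its class; the barrier at B3LYP-D3(BJ)/def2-SVP should lie within 0.6 kcal/mol of that: eight of ten or more of the counted steps lay inside. This step's own barriers, 39.1 kcal/mol at B3LYP/def2-SVP and 39.2 kcal/mol at B3LYP-D3(BJ)/def2-SVP, differ by 0.1 kcal/mol; the class's median added gives a sum of 39.4 kcal/mol, 0.2 kcal/mol away: within the allowance; on this step the median added makes the miss larger, not smaller. This step is one of the 155 steps counted.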